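`C[Si](C)(C)C/C=[C:7]1\[CH2:8][C:4](=O)[O:1]1`

Notes to self, starting from the drawing: C7 carries the exocyclic double bond, whose other carbon bears one hydrogen and a trimethylsilylmethyl group; C7 is also bonded to the ring oxygen O1 and to C8, a methylene with two hydrogens; C4 is the carbonyl carbon, bonded to C8 and O1: `C[Si](C)(C)C/C=[C:7]1\[CH2:8][C:4](=O)[O:1]1>>C[Si](C)(C)CC=[C:7]=[O:1].O=[C:4]=[CH2:8]`. As drawn, from left to right, this step is a [2+2] cycloreversion of a 4-alkylidene beta-lactone to two ketenes.

The ring has four atoms: O1, C7, C8 and C4. Two carbons lie between silicon and C7. One molecule stands on the left and two on the right. C8-C7 breaks. C4-O1 breaks as well, in the same step. That cuts the ring into two fragments of two atoms each, one made of C8 and C4, the other of C7 and O1. C8-C4 rises to a double bond. With its carbonyl oxygen on C4 and its two hydrogens on C8, this fragment is the parent ketene `C=C=O`. O1-C7 rises to a double bond too. This fragment carries the silylated chain on C7, and it is the ketene `C[Si](C)(C)CC=C=O`.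

Barriers are told in electronic energy, at B3LYP-D3(BJ)/def2-SVP; every structure stays as optimised in the gas phase; a solvent model changes the energy alone; a barrier is counted from the reactant at its lowest located minimum. This step has a barrier of 50.9 kcal/mol in the gas phase and one of 48.5 kcal/mol in a conductor-like polarizable continuum model of toluene: the change of medium shifts the barrier by -2.4 kcal/mol. Across the 55 steps counted in this class, a median shift of -2.5 kcal/mol is found, and a span of -3.6 kcal/mol to -1.5 kcal/mol for eight of ten; this step, itself counted, lies within that span. If a further step of this class is in question, the barrier in the gas phase less 2.5 kcal/mol serves as the estimate of the one in the conductor-like model of toluene, plus or minus 1.1 kcal/mol (so far does the span reach from its median); the margin speaks of the shift alone and leaves open whether the continuum model is right. Taking this step as the case, 50.9 kcal/mol less 2.5 kcal/mol is 48.4 kcal/mol, while the conductor-like model of toluene gives 48.5 kcal/mol, a distance of 0.1 kcal/mol, inside the margin; the barrier in the gas phase, left as it is, lies 2.4 kcal/mol from the value computed in the conductor-like model of toluene.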